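Bonds to sort out for `C[C@H:5]1[CH:1]=[C:8](c2ccc(F)cc2)[CH2:3][C:2]1=[O:9]>>C/[CH:5]=[CH:1]\[C:8](c1ccc(F)cc1)=[CH2:3].[C-:2]#[O+:9]`: C5-C2 and C3-C2 have to break, and these are the two ring bonds at the carbonyl carbon C2. No bond has to form between atoms that start out unconnected. As drawn, from left to right, this step is a cheletropic loss of carbon monoxide from a cyclic ketone to a diene.

Notes on the reactant: it is a five-membered ring, and going round it the atoms run C2, C5, C1, C8, C3 and back to C2. C2 is the carbonyl carbon, double-bonded to O9, and its other two neighbours are the ring carbons C5 and C3. C5 carries a methyl group and one hydrogen, and it is the molecule's one stereocentre. C3 is a methylene carbon sitting between C2 and C8. C1 bears one hydrogen and is double-bonded to C8, and C8 carries the para-fluorophenyl group. C1 and C8 are the two ring atoms with no bond to C2.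

Four further bonds change order in the same step. C5-C1 rises to a double bond. C8-C3 rises to a double bond. C1-C8 drops to a single bond. C2-O9 rises to a triple bond.

New in the products: the ring is gone, and the diene is an open chain with its two double bonds joined through C1-C8. C3 is now a terminal methylene carbon. C5 keeps its methyl group and its hydrogen but is no longer a stereocentre, and as drawn the methyl group and C8 stand cis across C5-C1. C2 and O9 make up the carbon monoxide, the second product, with nothing else attached to either atom.

In this class one molecule passes through the saddle point; level, geometries and harmonic frequencies: B3LYP-D3(BJ)/def2-SVP; an ideal gas, 298.15 K, 1 atm; barriers count from the reactant at its lowest located minimum. From electronic to Gibbs free energy a barrier adds three changes: zero-point energy, thermal enthalpy, and entropy times minus the temperature. This reaction's barrier: 58.1 kcal/mol in electronic energy, 55.2 kcal/mol in free energy; the correction is -2.9 kcal/mol. By itself the entropy term is -0.7 kcal/mol: on one molecule's way to the saddle point, translation and nearly all rotation stay as they were. 383 reactions of the class are counted: their median correction is -3.0 kcal/mol, and four of five run from -3.6 kcal/mol to -2.4 kcal/mol; here it lies inside that range. For a further reaction of the class: its electronic barrier less 3.0 kcal/mol, margin 0.6 kcal/mol: enough in at least four of five counted reactions. For this reaction the median correction gives 55.1 kcal/mol, the computed barrier 55.2 kcal/mol: a gap of 0.1 kcal/mol, inside the margin.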